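`C[C:4](C)([S@@+:7](c1ccc(C#N)cc1)[CH2-:5])[CH3:8]>>N#Cc1ccc([S:7][CH3:5])cc1.C[C:4](C)=[CH2:8]`

`C[C:4](C)([S@@+:7](c1ccoc1)[CH2-:5])[CH3:8]>>c1cc([S:7][CH3:5])co1.C[C:4](C)=[CH2:8]`

Taken from left to right as drawn, each of the two reactions is an alpha',beta elimination of a free sulfonium ylide over five centres, the ylide carbon taking the beta hydrogen, giving an alkene and a sulfide.

The 4-cyanophenyl member and the 3-furyl member both have on the left-hand side one molecule in which S7 carries a positive formal charge and is bound to C5 and C4. C5 is a methylene end with a negative formal charge. C4 is the central carbon of a tert-butyl group, C8 is one of its three methyl carbons, and H8 sits on C8. The right-hand side holds two separate neutral molecules: an alkene, in which C4 bears two methyl groups and C8, and a sulfide, in which C5, now carrying the former H8, is a methyl group on S7. H8-C5 is a new bond of the right-hand side; H8-C8 is lost, C4-S7 is lost, and C8-C4 rises to a double bond. The one group that is changed is the ring on S7: 4-cyanophenyl in the 4-cyanophenyl member, 3-furyl in the 3-furyl member. On each side this ring sits on S7, an atom whose bonds change, and on the right-hand side it belongs to the sulfide. The cyano group stands further off, para to S7 on its ring. The ring oxygen of the 3-furyl group is also further off, with one ring carbon between it and the carbon bound to S7.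

At neither level is a structure relaxed again: reactants and products stand as optimised at B3LYP-D3(BJ)/def2-SVP; only the level changes; the reaction energies stay electronic and in the gas phase; lower means further towards the negative; at 1.0 kcal/mol or less apart, two reaction energies are too close to call; either member's reaction energy is a difference between the separate, relaxed molecules of the two sides: right-hand side less left-hand side.

The 4-cyanophenyl member has a reaction energy of -44.8 kcal/mol at B3LYP/def2-SVP, the 3-furyl member one of -43.3 kcal/mol: the 4-cyanophenyl member is lower in reaction energy by 1.5 kcal/mol.

Taken at B3LYP-D3(BJ)/def2-SVP, the reaction energy is -34.2 kcal/mol in the 4-cyanophenyl member's case and -33.3 kcal/mol in the 3-furyl member's; neither is named as the lower, since 0.9 kcal/mol is too close to call.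

The 3-furyl member's reaction energy less the 4-cyanophenyl member's equals the energy of an exchange on paper, in which the 3-furyl member's reaction runs forwards and the 4-cyanophenyl member's backwards.

From B3LYP/def2-SVP to B3LYP-D3(BJ)/def2-SVP, +10.6 kcal/mol is the shift of the 4-cyanophenyl member's reaction energy and +10.0 kcal/mol that of the 3-furyl member's: the difference goes from +1.5 kcal/mol to +0.9 kcal/mol, a change of 0.6 kcal/mol.

In this class, where 45 pairs of 38 reactions are counted, signs aside, the median is 9.6 kcal/mol for a reaction energy's shift and 0.6 kcal/mol for a difference's change, and 1.4 kcal/mol bounds the change in eight pairs out of ten; a lower member can be named at B3LYP/def2-SVP in 35 pairs: at B3LYP-D3(BJ)/def2-SVP the same member is lower in 32, the other in none, and the call is too close in 3; the pairs counted for the class include this pair.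

If a pair is a new one of this class, take the difference at B3LYP-D3(BJ)/def2-SVP to be its value at B3LYP/def2-SVP: within 1.4 kcal/mol of that value eight times out of ten; the lower member stays the lower in 32 of 35 pairs that can be ranked; single reaction energies are shifted at least twice as much, 9.6 kcal/mol against 0.6 kcal/mol in the median; agreement between the two settings is counted; the accuracy of either level is a separate matter.

Carried over unchanged, this pair's difference would be off by 0.6 kcal/mol, within the 1.4 kcal/mol allowed; and a ranking is possible at B3LYP/def2-SVP (the 4-cyanophenyl member lower) but not at B3LYP-D3(BJ)/def2-SVP.

How often such an estimate holds was counted on some computed cases of the class; for further cases it may hold less often.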